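`CC(C)O/[CH:3]=[CH:1]\[CH2:2][O:5][C:8]#[N:9]>>CC(C)O[C@@H:3]([CH:1]=[CH2:2])[N:9]=[C:8]=[O:5]`

`Fc1c(F)c(F)c(/[CH:3]=[CH:1]\[CH2:2][O:5][C:8]#[N:9])c(F)c1F>>Fc1c(F)c(F)c([C@H:3]([N:9]=[C:8]=[O:5])[CH:1]=[CH2:2])c(F)c1F`

As drawn, from left to right, either reaction is a [3,3]-sigmatropic rearrangement of an allylic cyanate or thiocyanate to an isocyanate or isothiocyanate.

What stays the same in both reactions is the chain of six reacting atoms, C3, C1, C2, O5, C8 and N9, which form a ring of six atoms at the transition state. Each reactant is an allylic cyanate. The alkene carbons C3 and C1 are joined by a double bond, C1 is bonded to the methylene carbon C2, C2 carries O5, and O5 carries the cyano group, in which C8 is triple-bonded to N9.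

In both reactions, as drawn, the N9-C3 bond forms and the O5-C2 bond breaks in the same step. The C1-C3 bond drops to a single bond and the C2-C1 bond rises to a double bond. The C8-O5 bond rises to a double bond, and the N9-C8 triple bond becomes a double bond.

The one group that is changed stands directly on C3, an atom that gains a bond. In the isopropoxy member it is an isopropoxy group, bonded to C3 through its oxygen. In the pentafluorophenyl member it is a six-carbon ring with five fluorine atoms, bonded to C3 through its one remaining ring carbon. C2, the atom that gives up its bond to O5, lies two bonds away from C3.

Each product is an isocyanate in which C3 carries hydrogen, the changed group and a terminal vinyl group made up of C1 and C2.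

The two barriers have the same kind of zero: the reactant at its lowest located minimum; one set of geometries, from B3LYP-D3(BJ)/def2-SVP, serves both levels; no lower barrier is named where the two lie within 1.0 kcal/mol; the kind of energy and the medium stay the same throughout: electronic energy, in the gas phase.

At M06-2X/def2-TZVP the barrier is 15.5 kcal/mol for the isopropoxy member and 25.6 kcal/mol for the pentafluorophenyl member; the isopropoxy member's is the lower by 10.1 kcal/mol.

The barriers at ωB97M-V/def2-TZVP are 13.1 kcal/mol for the isopropoxy member and 22.6 kcal/mol for the pentafluorophenyl member: the isopropoxy member has the lower barrier, by 9.5 kcal/mol.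

The isopropoxy member's barrier moves by -2.4 kcal/mol from M06-2X/def2-TZVP to ωB97M-V/def2-TZVP, the pentafluorophenyl member's by -3.0 kcal/mol; taken as the pentafluorophenyl member's barrier less the isopropoxy member's, the gap is +10.1 kcal/mol at M06-2X/def2-TZVP and +9.5 kcal/mol at ωB97M-V/def2-TZVP, a move of 0.6 kcal/mol.

Among 206 counted pairs that 148 reactions of the class form, a barrier's move has a median size of 2.4 kcal/mol, a gap's move one of 0.2 kcal/mol, and eight of ten gaps move by no more than 0.3 kcal/mol; of the 139 pairs whose gap is called at M06-2X/def2-TZVP, the order at ωB97M-V/def2-TZVP is the same in 134, the reverse in none and too close to call in 5; this pair is among those counted.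

With a further pair of the class in view, the gap at ωB97M-V/def2-TZVP is estimated as the gap at M06-2X/def2-TZVP, plus or minus 0.3 kcal/mol in eight cases of ten; the barriers themselves move at least twice as far: 2.4 kcal/mol in the median against 0.2 kcal/mol; what is counted is what the change of level does to a pair's gap, not the error of either level.

Worked on this pair: a move of 0.6 kcal/mol, beyond the allowance of 0.3 kcal/mol; the pair's order holds: the isopropoxy member has the lower barrier at M06-2X/def2-TZVP and at ωB97M-V/def2-TZVP.

How often such an estimate holds was counted on some computed cases of the class; for further cases it may hold less often.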